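How high is the barrier to turning the amide axis in each of these two molecules? The origin of the energies and geometries is a neural network potential named OrbMol v2. The answer begins at the drawings. First comes compound P, `[C@H](CC)([C@H:1]([N:2]([CH3:4])[C:3](=[O:6])[C@@H]1CCCN1)[C:5](=O)N1[C@@H](C(N2C(C=C([C@@H]2C(C)C)OC)=O)=O)CCC1)C`. Beside it stands compound Q, `c1c(ccc(c1)CNC(=O)c1nc(n(c(=O)c1O)C)[C:12]([N:7]([C:11]([C:8](=O)N(C)C)=[O:10])[CH3:9])(C)C)F`. The step, each time, is a turn around the carbon-nitrogen bond of a tertiary amide. Start and end are drawn alike in each case, and the motion carries the groups on the amide nitrogen from one side of the carbonyl oxygen to the other.

At the moving part, both nitrogens carry a methyl group, C4 in compound P and C9 in compound Q, and a branched carbon, C1 and C12 respectively. The neighbours then part ways. The carbonyl carbon C3 holds a ring carbon of a five-membered ring with an amine nitrogen, whereas C11 holds a second carbonyl carbon, C8, which bears a dimethylamino group. C1 carries a hydrogen, a sec-butyl group and the carbonyl carbon C5, whereas C12 carries two methyl groups and a six-membered ring with two ring nitrogens.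

Gas-phase electronic energy is meant, measured from the starting minimum. The computation returns a barrier of 26.2 kcal/mol for compound P. A single starting conformer stands behind each barrier. The side of O6 of compound P is held by C1 in the first minimum and by C4 in the second minimum. C3-N2 of compound P reads 1.43 Å in the transition structure, against 1.36 Å in the first minimum and 1.36 Å in the second minimum. A turn about C1-C5 of compound P comes with the motion. The end of compound P lies 2.0 kcal/mol above the start. The potential mimics ωB97M-V in def2-TZVPD.

The path over the second axis crosses a saddle point 16.0 kcal/mol above the start for compound Q. In the first minimum C12 of compound Q stands on the side of O10, and in the second minimum C9 does. C11-N7 of compound Q reads 1.43 Å in the transition state, against 1.35 Å in the first minimum and 1.36 Å in the second minimum. The group joined through C8-C11 of compound Q turns as well. A single saddle point was found in each molecule, and others may exist. The end of compound Q lies 1.5 kcal/mol above the start. The barrier of compound P is 10.2 kcal/mol higher than that of compound Q. The drawings part at the carbonyl neighbour and at the branched carbon on nitrogen alike, and the remote rings part as well. These are different molecules, so a gap in barrier need not come from the axis alone.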